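Question: for the ring closure `C/[CH:4]=[C:8](/C)[CH:5]=[C:3](O)O>>C[CH:4]1[C:3](O)(O)[CH:5]=[C:8]1C`, what would one forecast from the structures alone for the barrier, the length of the forming bond and the position of the transition state, and what does the calculation give?

On seeing the structures, the forecaster thought of a thermal ring closure of a four-carbon diene chain. It reasoned that the two ends of the chain would turn toward one another until they join. The structures themselves say this much: in the reactant `C/[CH:4]=[C:8](/C)[CH:5]=[C:3](O)O` the chain runs from C3, which bears two hydroxyl groups, over C5 and C8 to C4, which bears a methyl group. A second methyl group stands on C8. In the product `C[C:8]1=[CH:5][C:3](O)(O)[CH:4]1C` these four carbons make up a four-membered ring. C3-C4 forms. C3-C5 drops to a single bond, C8-C5 rises to a double bond, and C8-C4 drops to a single bond. No bond breaks.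

The forecaster reasoned that such a closure should be hard, since it would trade two conjugated double bonds for one double bond and one single bond in a small ring. It expected the product to lie above the reactant. The hydroxyl groups were thought to stabilise the open chain, so the forecaster expected them to make the closure harder. The methyl groups on C4 and C8 should, in the forecaster's view, be unhelpful as well. The barrier was therefore expected to stand near the top of the range for closures of this kind. From the expected rise in energy the forecaster inferred that the transition state would lie toward the product side. The forming bond should then be on the short side of what it thought usual for such closures.

Now the calculation. As for the course of the reaction, the path runs in one stage. The saddle point has a single imaginary frequency of 494i cm-1, and its reacting atoms form a ring of four atoms. The geometry there shows C3-C4 measuring 2.24 Å at the transition state, to be set beside C3-C4 measuring 1.59 Å at the product end of the path. On terms: by bond order is meant the Wiberg bond order in the IAO basis, by charge the IAO charge, at B3LYP-D3(BJ)/def2-SVP. The calculation gives a bond order of 0.43 for C3-C4 at the transition state, and C3-C4 stands at 44% of its change in bond order. Around the ring it gives a bond order of 1.22 for C3-C5, a bond order of 1.54 for C8-C5 and a bond order of 1.30 for C8-C4. The two ends carry 0.42 e on C3 and -0.22 e on C4.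

For the energies, energies are given in electronic energy at ωB97M-V/def2-TZVP//B3LYP-D3(BJ)/def2-SVP in the gas phase, unless something else is named, and a barrier is counted from the minimum at the reactant end of the path. The calculation gives a 49.7 kcal/mol barrier in electronic energy above the minimum at the reactant end of the path at ωB97M-V/def2-TZVP//B3LYP-D3(BJ)/def2-SVP in the gas phase. For the whole step it gives a reaction energy of 10.9 kcal/mol in electronic energy between the minima at the two ends of the path at ωB97M-V/def2-TZVP//B3LYP-D3(BJ)/def2-SVP in the gas phase.

The verdicts, item by item. On the barrier: the blind forecast of 41.0 kcal/mol for the barrier in electronic energy above the minimum at the reactant end of the path at ωB97M-V/def2-TZVP//B3LYP-D3(BJ)/def2-SVP in the gas phase came out 8.7 kcal/mol too low. On the length of the forming bond: the blind forecast of 2.12 Å for C3-C4 at the transition state came out 0.12 Å too short, which counts as a hit. On the position of the transition state: the blind forecast that the transition state would be late does not hold: this is a central transition state.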